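`C[c:5]1c(=O)o[cH:3][cH:8][cH:1]1.FC(F)(F)[C:2]#[CH:7]>>C[C@:5]12C(=O)O[C@H:3]([CH:8]=[CH:1]1)[C:2](C(F)(F)F)=[CH:7]2`

`C[c:5]1c(=O)o[cH:3][cH:8][cH:1]1.c1csc([C:2]#[CH:7])c1>>C[C@@:5]12C(=O)O[C@@H:3]([CH:8]=[CH:1]1)[C:2](c1cccs1)=[CH:7]2`

As drawn, from left to right, either reaction is a Diels-Alder reaction of a 2-pyrone with an alkyne.

Same in both: the pyrone. It is a six-membered lactone ring with a methyl group on C5, the carbon next to the carbonyl carbon. C3, a ring CH, is bonded to the ring oxygen, and C1 and C8 are the two ring CH atoms between C5 and C3. Read as a diene, the ring runs C5, C1, C8, C3, with C5 and C3 as its ends. Also the same: the partner is a terminal alkyne, C2 triple-bonded to C7, and C7 carries a hydrogen.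

Two bonds form in each reaction, C5-C7 and C3-C2, and no bond breaks as drawn. C5-C1 and C8-C3 drop to single bonds, C1-C8 rises to a double bond, and C7-C2 is a double bond in the product.

What changes is the one group on C2. In the trifluoromethyl member it is a carbon with three fluorines; in the 2-thienyl member it is a five-membered sulfur ring, bonded through the ring carbon next to sulfur. Either way the group sits directly on a reacting atom, an end of the new C3-C2 bond, and C7 keeps its hydrogen.

The products are bridged bicyclic lactones. Bridgeheads C5 and C3 are joined by three two-atom bridges: the lactone's carbonyl carbon and oxygen, C1-C8, and C7-C2.

A gap is called only where it is larger than 1.0 kcal/mol; the kind of energy and the level stay the same throughout: electronic energy, at B3LYP-D3(BJ)/def2-SVP; both members' barriers are counted from the separated molecules; the geometries come from the gas phase for both media.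

In the gas phase the calculation gives 14.4 kcal/mol for the trifluoromethyl member and 19.2 kcal/mol for the 2-thienyl member; the trifluoromethyl member's is the lower by 4.8 kcal/mol.

The trifluoromethyl member's barrier stands at 14.8 kcal/mol and the 2-thienyl member's at 20.0 kcal/mol in a conductor-like polarizable continuum model of toluene; the trifluoromethyl member's is the lower by 5.2 kcal/mol.

With the change of medium the trifluoromethyl member's barrier moves by +0.4 kcal/mol and the 2-thienyl member's by +0.8 kcal/mol; taken as the 2-thienyl member's barrier less the trifluoromethyl member's, the gap is +4.8 kcal/mol in the gas phase and +5.2 kcal/mol in the conductor-like model of toluene, a move of 0.4 kcal/mol.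

For the 533 pairs counted in this class, which 315 reactions make up, by size, the median move is 0.7 kcal/mol for a barrier and 0.2 kcal/mol for a gap, and eight gaps of ten move by 0.5 kcal/mol or less; the order that is called in the gas phase, in 344 pairs, stands in the conductor-like model of toluene in 320, is turned round in none and is too close to call in 24; this pair is one of those counted.

When a further pair of the class is taken up, the estimate of the gap in the conductor-like model of toluene is the gap in the gas phase, to within 0.5 kcal/mol in eight cases of ten; a single barrier is another matter: its median move, 0.7 kcal/mol, is at least twice the gap's, 0.2 kcal/mol; what is counted is what the change of medium does to a pair's gap, not the error of the continuum model.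

Worked on this pair: a move of 0.4 kcal/mol, within the allowance of 0.5 kcal/mol; the trifluoromethyl member has the lower barrier in the gas phase and in the conductor-like model of toluene alike: the order holds.

How often such an estimate holds was counted on some computed cases of the class; for further cases it may hold less often.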